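The question is which bonds change in the reaction `c1ccc([C:2]([CH:9]=[C:7]=[O:8])=[O:3])cc1.COC[CH:5]=[O:10]>>COC[C@H:5]1[O:3][C:2](c2ccccc2)=[CH:9][C:7](=[O:8])[O:10]1` and how high the barrier of this step is.

Two bonds have to be made, O3-C5 and C7-O10, and no bond breaks outright; everything else is a change of bond order along the chain between them. Start with the partners. In `[O:8]=[C:7]=[CH:9][C:2](=[O:3])c1ccccc1` the carbon C2 carries the phenyl ring, a double bond to O3 and a single bond to C9. C9 carries one hydrogen and a double bond to C7, and C7 is double-bonded to O8, so the atoms C9, C7 and O8 form a ketene. In `COC[CH:5]=[O:10]` the aldehyde carbon C5 carries one hydrogen, the methoxymethyl group and a double bond to O10.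

The ketene partner offers two ends, O3 and C7, and the aldehyde offers two ends, C5 and O10. Joining O3 to C5 and C7 to O10 closes the six-membered ring of the drawn product `COC[C@@H:5]1[O:10][C:7](=[O:8])[CH:9]=[C:2](c2ccccc2)[O:3]1`, whose ring atoms run C5, O3, C2, C9, C7, O10.

Now compare the two sides as drawn. C2-C9 rises to a double bond, and O3-C2, C9-C7 and C5-O10 each drop to a single bond. O8-C7 is drawn double on both sides. Each atom takes a new role: C2 is now an alkene carbon that still bears the phenyl ring, and O3 is a ring oxygen between C2 and C5. C7 is the carbonyl carbon of an ester group, bonded to O8, O10 and C9. C5 is an acetal carbon bonded to O3 and O10, and it is a new stereocentre.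

Energies are electronic, at B3LYP-D3(BJ)/def2-SVP; the barrier is counted from the complex of the two partners; each number in a solvent rests on single points at the gas-phase geometries and is set against the gas phase; 0.5 kcal/mol or less counts as about the same.

For this step the calculation arrives at a barrier of 6.6 kcal/mol in the gas phase.

The conductor-like model raises the barrier by 0.9 kcal/mol in acetonitrile and raises it by 0.6 kcal/mol in toluene.

SMD raises the barrier by 0.3 kcal/mol in acetonitrile and raises it by 0.2 kcal/mol in toluene: both count as about the same as in the gas phase.

For acetonitrile SMD leaves the barrier 0.6 kcal/mol below the conductor-like model's, the larger of the two gaps between the models.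

The charges are IAO charges.

The labelled atoms are O3, C2, C9, C7 and O8 of the ketene partner and C5 and O10 of the aldehyde; at them O3-C5 and C7-O10 form, C2-C9 rises to a double bond, and O3-C2, C9-C7 and C5-O10 drop to single bonds.

At the transition state the labelled atoms bear about as much charge, signs aside, as at the reactant end of the path.

In every 100 steps computed alike whose labelled atoms bear about as much charge, signs aside, at the transition state, acetonitrile in the conductor-like model lowers the barrier in 46, raises it in 18 and leaves it about the same in 36: this step belongs to the 18 with the higher barrier; in SMD acetonitrile leaves this step's barrier about the same.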